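`O=C(C(F)(F)F)[C:5]1([N+:7](=[O:2])[O-:9])CCC[CH2:4]1>>O=C(C(F)(F)F)[C:5]1=[CH:4]CCC1.[N:7](=[O:2])[OH:9]`

`C1CCC([C:5]2([N+:7](=[O:2])[O-:9])CCC[CH2:4]2)C1>>[O:2]=[N:7][OH:9].C1CCC([C:5]2=[CH:4]CCC2)C1`

As drawn, from left to right, either reaction is a five-centre loss of nitrous acid from a nitroalkane.

Single change between the two structures: the group on C5. The trifluoroacetyl member has a trifluoroacetyl group there, its carbonyl carbon bonded to C5 and carrying a trifluoromethyl group. The cyclopentyl member has a cyclopentyl ring there, joined to C5 through one ring carbon. Note for later: C5 is itself a reacting atom, so the varied group sits directly on an atom whose bonds change, and it is one bond away from C4 and from N7.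

Rest of the reactant, same in both: a cyclopentane ring carrying a nitro group. In the drawing, C5 holds N7, which bears the positive charge, O2 is double-bonded to N7, and O9 carries the negative charge. C4 is the ring neighbour of C5 and holds H4.

Bond changes, same in both: H4-O9 forms, H4-C4 breaks, C5-N7 breaks, and C4-C5 rises to a double bond. No bond inside the varied group changes as drawn.

Two products each time: nitrous acid, with the former H4 on O9, and a cyclopentene with the varied group still attached to C5.

No lower barrier is named where the two lie within 1.0 kcal/mol; for either member a barrier is the height above the reactant at its lowest located minimum; the numbers compared are electronic energies in the gas phase; both levels use one set of geometries, optimised at B3LYP-D3(BJ)/def2-SVP. The trifluoroacetyl member's barrier stands at 38.7 kcal/mol and the cyclopentyl member's at 39.5 kcal/mol at B3LYP-D3(BJ)/def2-SVP, a gap of 0.8 kcal/mol: too close to call. At ωB97M-V/def2-TZVP one finds a barrier of 43.6 kcal/mol for the trifluoroacetyl member and of 42.2 kcal/mol for the cyclopentyl member; between the two lies a gap of 1.4 kcal/mol, the cyclopentyl member being the lower. Going from B3LYP-D3(BJ)/def2-SVP to ωB97M-V/def2-TZVP, the barrier of the trifluoroacetyl member moves by +4.9 kcal/mol, that of the cyclopentyl member by +2.7 kcal/mol; taken as the cyclopentyl member's barrier less the trifluoroacetyl member's, the gap is +0.8 kcal/mol at B3LYP-D3(BJ)/def2-SVP and -1.4 kcal/mol at ωB97M-V/def2-TZVP, a move of 2.2 kcal/mol. Among 88 counted pairs that 93 reactions of the class form, a single barrier moves by a median of 3.4 kcal/mol, the gap of a pair by a median of 0.5 kcal/mol, signs left aside; eight of ten gaps stay within 1.3 kcal/mol; 46 of the pairs have a gap that is called at B3LYP-D3(BJ)/def2-SVP: at ωB97M-V/def2-TZVP the order is kept in 38 of these, turned round in none and too close to call in 8; this pair is among those counted. When a further pair of the class is taken up, the gap at ωB97M-V/def2-TZVP is usually found within 1.3 kcal/mol of the gap at B3LYP-D3(BJ)/def2-SVP; the barriers themselves move at least twice as far: 3.4 kcal/mol in the median against 0.5 kcal/mol; these numbers leave aside how near either level comes to the truth. This pair's gap moves by 2.2 kcal/mol, beyond the allowance of 1.3 kcal/mol; and an order that cannot be called at B3LYP-D3(BJ)/def2-SVP is called at ωB97M-V/def2-TZVP: the lower barrier is the cyclopentyl member's.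

How often such an estimate holds was counted on some computed cases of the class; for further cases it may hold less often.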